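The bonds to track in `C/[C:1]([CH3:3])=[CH:4]/[N-:5][N+:9]#[C:8]C1CC1>>C[C:1](=[CH2:3])/[CH:4]=[N:5]\[N:9]=[CH:8]\C1CC1` are H3-C3, which breaks, and H3-C8, which forms. H3 starts on the methyl carbon C3, one of the two methyl groups on C1, and ends on C8, the nitrile carbon that carries the cyclopropyl ring. The chain between those two carbons is easy to read off the drawing. C1 is double bonded to C4, and C4 is joined to N5, which has the formal negative charge. N5 is joined to N9, which has the formal positive charge, and N9 is triple bonded to C8. The drawn product has no formal charges. C3-C1 rises to a double bond and C4-N5 rises to a double bond. C1-C4 drops to a single bond, and N9-C8 drops to a double bond. The step drawn here, read from left to right, is a [1,6] shift of hydrogen from a methyl group, cis to the dipole on the far carbon of the vinyl group, to the nitrile carbon of an N-vinyl nitrile imine, giving an azine. This shift is one of two rival steps of this nitrile imine, and this calculation does not show it to beat the other, ring closure to a 4H-pyrazole.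

The saddle point and the minima on both sides were optimised at B3LYP-D3(BJ)/def2-SVP, and each other level here is a single point on those geometries. Questions for these notes: how high is this saddle point at each level, what does the reaction energy come to at each, and how far is each barrier from the one at the geometry's own level?

Unless something else is named, barriers are counted from the reactant at its lowest located minimum and given in electronic energy, in the gas phase, at B3LYP-D3(BJ)/def2-SVP. The geometry's own level comes first, with a barrier of 25.1 kcal/mol above the reactant at its lowest located minimum, in electronic energy at B3LYP-D3(BJ)/def2-SVP in the gas phase. The single point with the same basis set gives a barrier of 27.9 kcal/mol above the reactant at its lowest located minimum, in electronic energy at B3LYP/def2-SVP//B3LYP-D3(BJ)/def2-SVP in the gas phase. With another functional and another basis set, the calculation has a barrier of 27.3 kcal/mol above the reactant at its lowest located minimum, in electronic energy at M06-2X/6-311+G(d,p)//B3LYP-D3(BJ)/def2-SVP in the gas phase. The remaining single point carries a barrier of 26.7 kcal/mol above the reactant at its lowest located minimum, in electronic energy at ωB97X-D/def2-TZVP//B3LYP-D3(BJ)/def2-SVP in the gas phase.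

Now the azine end of the path. The geometry's own level has a reaction energy that comes to -18.2 kcal/mol between the reactant and the product, each at its lowest located minimum, in electronic energy at B3LYP-D3(BJ)/def2-SVP in the gas phase. Its partner on the same basis set shows a reaction energy that comes to -16.8 kcal/mol between the reactant and the product, each at its lowest located minimum, in electronic energy at B3LYP/def2-SVP//B3LYP-D3(BJ)/def2-SVP in the gas phase. Next in the same order comes a reaction energy that comes to -22.8 kcal/mol between the reactant and the product, each at its lowest located minimum, in electronic energy at M06-2X/6-311+G(d,p)//B3LYP-D3(BJ)/def2-SVP in the gas phase. The remaining single point carries a reaction energy that comes to -21.8 kcal/mol between the reactant and the product, each at its lowest located minimum, in electronic energy at ωB97X-D/def2-TZVP//B3LYP-D3(BJ)/def2-SVP in the gas phase.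

Back to the saddle point for the shifts, level by level. From B3LYP-D3(BJ)/def2-SVP to B3LYP/def2-SVP//B3LYP-D3(BJ)/def2-SVP the barrier, counted from the reactant at its lowest located minimum, rises by 2.8 kcal/mol; both barriers are in electronic energy in the gas phase. From B3LYP-D3(BJ)/def2-SVP to M06-2X/6-311+G(d,p)//B3LYP-D3(BJ)/def2-SVP the barrier, counted from the reactant at its lowest located minimum, rises by 2.2 kcal/mol; both barriers are in electronic energy in the gas phase. From B3LYP-D3(BJ)/def2-SVP to ωB97X-D/def2-TZVP//B3LYP-D3(BJ)/def2-SVP the barrier, counted from the reactant at its lowest located minimum, rises by 1.6 kcal/mol; both barriers are in electronic energy in the gas phase.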